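Student: When somebody quotes the barrier of this cycloaddition, which number is meant?

Tutor: Start with the two molecules as drawn. In `CC(=O)[N-:9][N+:4](C)=[CH2:5]` the methylene carbon C5 is double-bonded to N4, which carries the positive formal charge and a methyl group. N4 is bonded to N9, which carries the negative formal charge and an acetyl group. In `CNC(=O)[CH:2]=[CH2:8]` the terminal methylene C8 is double-bonded to C2, and C2 bears the N-methyl amide group. C5-C8 forms and N9-C2 forms in the same step. In the ring that results, C5-N4 drops to a single bond and C8-C2 drops to a single bond. The product `CNC(=O)[C@@H]1CCN(C)N1C(C)=O` is a five-membered ring with two adjacent nitrogen atoms. The saddle point studied has the endo shape, with the carbonyl of the N-methyl amide group s-cis to the C8-C2 double bond.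

The forecaster reasoned that the acetyl group on the anionic nitrogen would spread out the negative charge and temper the dipole. It thought the amide would make the alkene a weaker partner than an ester would. The forecaster judged the dipole reactive all the same and expected a barrier of middling height. For the reaction energy, it reasoned that trading two pi bonds for two sigma bonds and quenching the charge separation should release energy. It expected the loss of conjugation between acetyl group and nitrogen to trim that gain, but was mistaken to count that conjugation as lost, since N9 remains conjugated as an amide nitrogen in the product.

Now a convention is needed: what follows is electronic energy at ωB97M-V/def2-TZVP on geometries from B3LYP-D3(BJ)/def2-SVP in the gas phase wherever nothing else is named, with each barrier counted from the separated molecules. For the climb to the saddle point the calculation gives a 7.8 kcal/mol barrier in electronic energy above the separated molecules at ωB97M-V/def2-TZVP//B3LYP-D3(BJ)/def2-SVP in the gas phase. On the height of that climb, the blind forecast of 12.0 kcal/mol for the barrier in electronic energy above the separated molecules at ωB97M-V/def2-TZVP//B3LYP-D3(BJ)/def2-SVP in the gas phase came out 4.2 kcal/mol too high. The ring closure itself comes with a reaction energy of -55.6 kcal/mol in electronic energy between the separate, relaxed molecules of the two sides at ωB97M-V/def2-TZVP//B3LYP-D3(BJ)/def2-SVP in the gas phase. The blind forecast of -32.0 kcal/mol for the reaction energy in electronic energy between the separate, relaxed molecules of the two sides at ωB97M-V/def2-TZVP//B3LYP-D3(BJ)/def2-SVP in the gas phase came out 23.6 kcal/mol too high.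

The same saddle point carries other numbers. With vibrations at rest included, one obtains a 9.6 kcal/mol barrier in electronic energy with zero-point energy above the separated molecules at ωB97M-V/def2-TZVP//B3LYP-D3(BJ)/def2-SVP in the gas phase. Next comes an 8.8 kcal/mol barrier in enthalpy above the separated molecules at ωB97M-V/def2-TZVP//B3LYP-D3(BJ)/def2-SVP in the gas phase. The step to free energy yields a 23.5 kcal/mol barrier in free energy (harmonic, 1 atm) above the separated molecules at ωB97M-V/def2-TZVP//B3LYP-D3(BJ)/def2-SVP in the gas phase. In the treatment of low modes after Grimme, each vibration's entropy lies between that of a harmonic oscillator and that of a free rotor, closer to the rotor the softer the vibration, while zero-point energy and enthalpy stay harmonic. That treatment leads to a 23.7 kcal/mol barrier in free energy (low modes after Grimme, 1 atm) above the separated molecules at ωB97M-V/def2-TZVP//B3LYP-D3(BJ)/def2-SVP in the gas phase. Changing the standard state of the harmonic value leaves a 21.7 kcal/mol barrier in free energy (harmonic, 1 M) above the separated molecules at ωB97M-V/def2-TZVP//B3LYP-D3(BJ)/def2-SVP in the gas phase.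

Then the level of theory, on unchanged geometries: the barrier in electronic energy above the separated molecules in the gas phase, always with the saddle point and the minima on both sides as optimised at B3LYP-D3(BJ)/def2-SVP, comes to 0.8 kcal/mol at B3LYP-D3(BJ)/def2-SVP, 5.7 kcal/mol at B3LYP-D3(BJ)/def2-TZVP, 4.8 kcal/mol at M06-2X/6-31G(d), 8.8 kcal/mol at M06-2X/def2-TZVP and 7.8 kcal/mol at ωB97M-V/def2-TZVP. Finally the medium: going from the gas phase to the SMD (solvation model based on density) continuum model of toluene at B3LYP-D3(BJ)/def2-SVP, in electronic energy, raises the barrier, counted from the separated molecules, by 1.4 kcal/mol, and going from the gas phase to the SMD (solvation model based on density) continuum model of acetonitrile at B3LYP-D3(BJ)/def2-SVP, in electronic energy, raises the barrier, counted from the separated molecules, by 3.0 kcal/mol.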